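What does a 2-thienyl group on the end of the diene do to this ring closure?

Begin with the ring of six atoms in which the bonds change, as drawn for the 2-thienyl member: `c1csc(/[CH:7]=[CH:4]/[CH:3]=[CH2:1])c1.FC[CH:9]=[O:8]>>FC[C@H:9]1[CH2:1][CH:3]=[CH:4][C@@H:7](c2cccs2)[O:8]1`. The hydrogen member is drawn like this: `[CH2:1]=[CH:3][CH:4]=[CH2:7].FC[CH:9]=[O:8]>>FC[C@@H:9]1[CH2:1][CH:3]=[CH:4][CH2:7][O:8]1`. Walk round the ring: C1, C3, C4 and C7 come from the diene, O8 and C9 from the aldehyde. Two bonds form, C1-C9 and C7-O8. Inside the old diene, C3-C4 rises to a double bond, and C1-C3 and C4-C7 drop to single bonds; in the aldehyde, C9-O8 drops to a single bond.

Now the change. In the hydrogen member C7 carries two hydrogens; in the 2-thienyl member one of them is replaced by a five-membered ring holding sulfur, joined through the carbon next to that sulfur. The group stands directly on an atom that gains a bond: C7 is one end of the new C7-O8 bond. The aldehyde, with its fluoromethyl group on C9, stays as it is, and C1 carries two hydrogens in each member.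

That leaves several questions open. What happens to the barrier? Does the bond at the substituted carbon come as far by the transition state, and what about the bond at the opposite end? How evenly do the two change, and where does the step end?

The barrier comes first. The setting, unless another is named: electronic energy, ωB97M-V/def2-TZVP//B3LYP-D3(BJ)/def2-SVP, the gas phase, with a barrier measured from the separated molecules. In the calculation, from the hydrogen member to the 2-thienyl member the barrier in electronic energy above the separated molecules at ωB97M-V/def2-TZVP//B3LYP-D3(BJ)/def2-SVP in the gas phase goes down by 2.5 kcal/mol, from 22.3 kcal/mol to 19.8 kcal/mol.

Now the transition states, one bond at a time. The bond orders are of Wiberg's kind, in the IAO basis, at B3LYP-D3(BJ)/def2-SVP. The group stands on C7, and the bond to ask about at once is C7-O8. For that bond, the share of its change in bond order that C7-O8 has made at the transition state of the hydrogen member, 35%, is larger than that at the transition state of the 2-thienyl member, 25%. Then comes C1-C9, at the opposite end of the diene from the group. Here the share of its change in bond order that C1-C9 has made at the transition state of the hydrogen member, 46%, is smaller than that at the transition state of the 2-thienyl member, 53%. Within the 2-thienyl member, the pair can be ranked directly: C1-C9 is further along than C7-O8 at the transition state of the 2-thienyl member. Taking the two forming bonds as a pair, the mean share of their change in bond order that the two forming bonds have made at the transition state of the hydrogen member, 41%, and that at the transition state of the 2-thienyl member, 39%, are about the same. How evenly do they change? The synchronicity at the transition state of the 2-thienyl member, 0.64, is smaller than that at the transition state of the hydrogen member, 0.86. And where on the path does each transition state stand? The transition state of the hydrogen member is central, and the transition state of the 2-thienyl member is early.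

The step ends at the closed ring, with O8 joined to both C7 and C9. For these products, the reaction energy in electronic energy between the separate, relaxed molecules of the two sides at ωB97M-V/def2-TZVP//B3LYP-D3(BJ)/def2-SVP in the gas phase for the 2-thienyl member, -26.6 kcal/mol, is higher than that for the hydrogen member, -29.8 kcal/mol. The calculation also holds a second pair of barriers, to set beside the pair already given: the barrier in electronic energy above the separated molecules at B3LYP-D3(BJ)/def2-SVP in the gas phase for the 2-thienyl member, 14.4 kcal/mol, is lower than that for the hydrogen member, 16.4 kcal/mol.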